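The first thought on seeing `c1coc(-[c:11]2[cH:10][cH:7][c:4]([O:6][CH2:8][CH:13]=[CH2:2])[cH:5][cH:3]2)n1>>c1coc([C:11]2=[CH:10][C@@H:7]([CH2:2][CH:13]=[CH2:8])[C:4](=[O:6])[CH:5]=[CH:3]2)n1` goes to the allyl chain on the ether oxygen and to the ring carbon next door to the oxygen-bearing carbon.

The step drawn here, read from left to right, is a Claisen-type [3,3]-sigmatropic rearrangement of an allyl vinyl or allyl aryl ether, sulfide or amine.

What do the labels say? O6 joins C4 of the six-membered ring to C8, the saturated end of the allyl chain. C8 is bonded to C13, and C13 carries the terminal double bond to C2. C7 is a ring neighbour of C4, and the five-membered ring with its oxygen and nitrogen hangs on C11, opposite C4. In the drawn product C7-C2 forms and O6-C8 breaks. C4-O6 rises to a double bond, C8-C13 rises to a double bond, and C13-C2 drops to a single bond. C7 becomes a tetrahedral stereocentre, and the six-membered ring is left with a ketone at C4.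

How high should the climb be? The forecaster reasoned that the benzene ring would have to give up its aromatic stabilization. It reasoned that this should put the barrier above that of a purely aliphatic allyl vinyl ether shift. The forecaster judged the five-membered ring on C11 to be weakly electron-withdrawing by conjugation. It reasoned that the effects of this ring on the two fragments would nearly cancel. The barrier should therefore stay close to that of the parent allyl phenyl ether.

Where along the path should the saddle point lie? The forecaster reasoned that the oxygen-carbon bond would have to stretch substantially before the ring could recover bonding as a dienone. It expected the new carbon-carbon bond to be substantially advanced by then. The chair arrangement should let the allyl fragment span the ring carbon. Bond making and bond breaking should stay nearly synchronous. The forecaster concluded that the transition state would be central.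

And the two distances? The forecaster expected the forming carbon-carbon bond to be somewhat longer than the breaking oxygen-carbon bond at a chair transition state.

Now to the height of the climb in the calculation. The setting, unless another is named: electronic energy, B3LYP-D3(BJ)/def2-TZVP//B3LYP-D3(BJ)/def2-SVP, the gas phase, with a barrier measured from the minimum at the reactant end of the path. The step comes out with a 31.9 kcal/mol barrier above the minimum at the reactant end of the path, in electronic energy at B3LYP-D3(BJ)/def2-TZVP//B3LYP-D3(BJ)/def2-SVP in the gas phase. The blind forecast of 31.0 kcal/mol for the barrier in electronic energy above the minimum at the reactant end of the path at B3LYP-D3(BJ)/def2-TZVP//B3LYP-D3(BJ)/def2-SVP in the gas phase proved 0.9 kcal/mol too low, which counts as a hit. The step also carries a reaction energy of 11.8 kcal/mol between the minima at the two ends of the path, in electronic energy at B3LYP-D3(BJ)/def2-TZVP//B3LYP-D3(BJ)/def2-SVP in the gas phase.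

Next, the geometry of the saddle point. The bond that must break shows an O6-C8 distance of 1.42 Å at the reactant end of the path and an O6-C8 distance of 2.15 Å at the transition state. The forecast of 2.00 Å for O6-C8 proved 0.15 Å too short, which counts as a hit. On the forming side stand a C7-C2 distance of 1.57 Å at the product end of the path and a C7-C2 distance of 2.22 Å at the transition state. The forecast of 2.22 Å for C7-C2 proved exactly right, which counts as a hit.

The last question needs a definition: by bond order is meant the Wiberg bond order in the IAO basis, by charge the IAO charge, at B3LYP-D3(BJ)/def2-SVP. How far have the two bonds come? The optimised saddle point has a C7-C2 bond order of 0.36 at the transition state and an O6-C8 bond order of 0.28. C7-C2 has made 38% of its change in bond order, and O6-C8 has made 71% of its change in bond order. On average the two forming and breaking bonds stand at 55% of their change in bond order, and the step has a synchronicity of 0.70 at the transition state. At the transition state, O6-C8 is further along than C7-C2. Bond making and bond breaking are thus less synchronous than the forecaster expected.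

What of the bonds around them? Near the oxygen-bearing carbon and C7 stand a C4-O6 bond order of 1.47 at the transition state, a C7-C4 bond order of 1.16 and a C7-C10 bond order of 1.28. Two further ring bonds show a C10-C11 bond order of 1.49 and a C3-C5 bond order of 1.63. The allyl chain has a C8-C13 bond order of 1.52 and a C13-C2 bond order of 1.43.

The path runs in one stage, and along the path O6-C8 changes before C7-C2. The blind forecast that the transition state would be central holds: the transition state is central. This step's barrier is better taken from ωB97M-V/def2-TZVP, which on the same geometries gives 40.0 kcal/mol.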